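Looking at `Fc1c(F)c(F)c([C:8]#[N+:7][CH2-:6])c(F)c1F.CN(C)C(=O)[C:2]#[N:5]>>CN(C)C(=O)[C:2]1=[N:5][CH2:6][N:7]=[C:8]1c1c(F)c(F)c(F)c(F)c1F`, which bonds have to be made and which broken, what is each molecule on the two sides, and what does the step come to between those sides?

Two bonds have to be made, C8-C2 and C6-N5. As drawn, from left to right, this step is a 1,3-dipolar cycloaddition of a nitrile ylide to a cyano group.

Take the left side. The ylide, `[CH2-:6][N+:7]#[C:8]c1c(F)c(F)c(F)c(F)c1F`, is a chain of three atoms: C6 is a methylene end with a formal negative charge, and N7 bears a formal positive charge. The chain ends at C8, the carbon of its triple bond, which carries the pentafluorophenyl group. The partner, `CN(C)C(=O)[C:2]#[N:5]`, has its cyano group on the carbonyl of a dimethylamide group: C2 is the cyano carbon and N5 the terminal nitrogen.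

On the right stands one molecule, `CN(C)C(=O)[C:2]1=[N:5][CH2:6][N:7]=[C:8]1c1c(F)c(F)c(F)c(F)c1F`, with a five-membered ring of three carbon atoms and two nitrogen atoms. C8-C2 forms between the two carbons that bear the substituents, and the pentafluorophenyl group and the dimethylamide group stand on neighbouring ring atoms. C6-N5 is the new bond at the other end of the ylide, and it places the methylene carbon C6 between the two ring nitrogens. None of the drawn bonds breaks outright. C2-N5 drops to a double bond from the triple bond of the cyano group. The triple bond of the ylide appears as a ring double bond on the product side. The product is drawn with no formal charges.

Both reaction energies are differences between the separate, relaxed molecules of the two sides, product side less reactant side; everything here is at B3LYP-D3(BJ)/def2-SVP in the gas phase, the geometries and harmonic frequencies too; throughout this class two molecules become one; free energies are for ideal gases at 298.15 K, each species at 1 atm; the entropy term of a correction is minus that temperature times the change of entropy, so a loss of entropy gives it a plus sign. The electronic reaction energy of this step, -64.7 kcal/mol, becomes -45.5 kcal/mol in free energy: the correction amounts to +19.2 kcal/mol. By itself the entropy term is +15.4 kcal/mol: of two molecules' translation and rotation only one molecule's is left in the product; the remaining +3.8 kcal/mol of the correction comes from zero-point energy and thermal enthalpy. Over all 30,148 computed steps in which two molecules become one, whatever their class, none larger than 28 non-hydrogen atoms, the corrections have +18.1 kcal/mol as their median, and four in five of them lie from +16.0 kcal/mol to +19.8 kcal/mol; for a step whose class is not counted, that gives the rule by the count of molecules: electronic reaction energy plus 18.1 kcal/mol, margin 2.1 kcal/mol. That margin comes from the classes counted, most of them cycloadditions, and does not hold for every class: many steps that join two molecules add only about 15 kcal/mol. The 54 steps counted for this class have their median correction at +18.9 kcal/mol, and four in five of the corrections lie between +18.4 kcal/mol and +19.9 kcal/mol; this step lies inside that range. For a further step of the class: add 18.9 kcal/mol to its electronic reaction energy to obtain the one in free energy; margin 1.0 kcal/mol, that range's farthest reach from its median, which covers at least four in five of the counted steps; it is the correction's spread that the margin measures: how accurate the reaction energy is at this level is another matter. For this step the estimate by the count of molecules is -46.6 kcal/mol, the computed value -45.5 kcal/mol: 1.1 kcal/mol away, inside the count's margin of 2.1 kcal/mol. By the class's median, -64.7 kcal/mol plus 18.9 kcal/mol, the estimate for this step is -45.8 kcal/mol: a gap of 0.3 kcal/mol to the computed -45.5 kcal/mol, inside the class's margin of 1.0 kcal/mol; the nearer estimate is the class's.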